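`O=[C:8]1[CH2:7][CH:2]=[C:9](c2ccc(F)cc2)[CH2:1][O:4]1>>O=[C:8]=[O:4].Fc1ccc([C:9]([CH:2]=[CH2:7])=[CH2:1])cc1`

`O=[C:8]1[CH2:7][CH:2]=[C:9](C(F)(F)F)[CH2:1][O:4]1>>O=[C:8]=[O:4].FC(F)(F)[C:9]([CH:2]=[CH2:7])=[CH2:1]`

The pair shown is made of two reactions of a single class: each time, from left to right as drawn, a retro-hetero-Diels-Alder loss of carbon dioxide from a 3,6-dihydro-2-pyranone to a diene.

One group is changed between the two structures: the 4-fluorophenyl member has a 4-fluorophenyl group on C9, and the trifluoromethyl member has a trifluoromethyl group there. On the left-hand side of each reaction stands one molecule, a six-membered ring with one oxygen atom in it. On the right-hand side stand two molecules, carbon dioxide and an open-chain diene. In both members two ring bonds are gone: C7-C8 breaks and C1-O4 breaks. C8 and O4, with the carbonyl oxygen on C8, make up the carbon dioxide, and there O4-C8 rises to a double bond. The four carbons of the diene run C1, C9, C2, C7: C9-C1 rises to a double bond, C7-C2 rises to a double bond, and C2-C9 drops to a single bond. The changed group sits on C9 on both sides, so it stands on an atom whose bonds change. On the left-hand side C9 is a ring carbon next to C1 and C2 and across the ring from C8. On the right-hand side C9 is an inner carbon of the diene, with C1 as the methylene end beside it.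

Reactants and products keep their gas-phase structures, and the solvent model is applied to these in a single-point calculation; the reaction energies compared are electronic ones, from the single level B3LYP-D3(BJ)/def2-SVP; for both members the reaction energy is taken between the separate, relaxed molecules of the two sides, right-hand side less left-hand side; reaction energies are ranked with their signs, the more negative being the lower, and not ranked at 1.0 kcal/mol or less apart.

The 4-fluorophenyl member's reaction energy in the gas phase amounts to 3.2 kcal/mol, the trifluoromethyl member's to 2.7 kcal/mol: too close to call, the difference being 0.5 kcal/mol.

The reaction energies in a conductor-like polarizable continuum model of acetonitrile are 7.4 kcal/mol (the 4-fluorophenyl member) and 6.2 kcal/mol (the trifluoromethyl member): the trifluoromethyl member is lower in reaction energy by 1.2 kcal/mol.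

The trifluoromethyl member's reaction energy less the 4-fluorophenyl member's equals the energy of an exchange on paper, in which the trifluoromethyl member's reaction runs forwards and the 4-fluorophenyl member's backwards.

As the medium changes, the 4-fluorophenyl member's reaction energy shifts by +4.2 kcal/mol, the trifluoromethyl member's by +3.5 kcal/mol; with its sign, the difference is -0.5 kcal/mol before and -1.2 kcal/mol after the change, 0.7 kcal/mol apart.

In this class, where 300 pairs of 247 reactions are counted, signs aside, the median is 3.2 kcal/mol for a reaction energy's shift and 0.5 kcal/mol for a difference's change, and 1.0 kcal/mol bounds the change in eight pairs out of ten; 215 pairs can be ranked in the gas phase, and in the conductor-like model of acetonitrile the ranking is unchanged in 198, reversed in 1 and lost, as too close, in 16; this pair is one of the pairs counted for the class.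

For one more pair from the class, take the difference in the conductor-like model of acetonitrile to be its value in the gas phase: within 1.0 kcal/mol of that value eight times out of ten; in 198 of the 215 ranked pairs the lower member stays the same; a difference changes by 0.5 kcal/mol in the median, a reaction energy on its own shifts by 3.2 kcal/mol: at least twice as much; the accuracy of the continuum model is not what these counts test.

In this pair the difference changes by 0.7 kcal/mol, within the rule's 1.0 kcal/mol; the call is too close in the gas phase; in the conductor-like model of acetonitrile the lower reaction energy belongs to the trifluoromethyl member.

How often such an estimate holds was counted on some computed cases of the class; for further cases it may hold less often.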